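`C[S:5]CC1OCCO1.COC(=O)[CH2:9][Cl:8]`

Two bonds have to change in this step: S5-C9 has to form and C9-Cl8 has to break. Every other connection in the drawing stays as it is. The reaction as drawn is `C[S:5]CC1OCCO1.COC(=O)[CH2:9][Cl:8]>>COC(=O)[CH2:9][S@+:5](C)CC1OCCO1.[Cl-:8]`.

The step drawn here, read from left to right, is a bimolecular alkylation of a sulfide by an alkyl halide to a sulfonium salt.

On the left stand two neutral molecules. The first, `C[S:5]CC1OCCO1`, has its sulfur S5 between two carbons: a methyl group on one side and, on the other, a methylene that leads to a five-membered ring. That ring is made of three carbons and two oxygens, and both oxygens sit on the ring carbon joined to the methylene. The second molecule, `COC(=O)[CH2:9][Cl:8]`, has C9 as a methylene with two neighbours besides its hydrogens: the chlorine Cl8 and the carbonyl carbon of a methyl ester.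

On the right, S5 carries three carbons and a formal positive charge, in `COC(=O)[CH2:9][S@+:5](C)CC1OCCO1`. The chlorine Cl8 has become the free anion, `[Cl-:8]`. The atom C9 has exchanged one neighbour for another: it has given up Cl8 and taken on S5. The ester group now hangs from sulfur through that methylene. The charges balance, with two neutral molecules on the left and one cation and one anion on the right.

The drawing leaves open what the energy and the two bonds do on the way from one side to the other.

Unless something else is named, an energy here is an electronic energy at B3LYP-D3(BJ)/ma-def2-SVP (with p functions on hydrogen) in a conductor-like polarizable continuum model of acetonitrile, and a barrier is counted from the complex of the two partners; the geometries were optimised in that medium too. Charges are IAO charges and bond orders are Wiberg bond orders in the IAO basis. The path has a single stage.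

Start with the three atoms at the reacting centre, S5, C9 and Cl8. In the calculation, at 4% of the stretch of the path in which the bonds change the electronic energy at B3LYP-D3(BJ)/ma-def2-SVP (with p functions on hydrogen) in a conductor-like polarizable continuum model of acetonitrile is 4.3 kcal/mol above the complex of the two partners, with S5-C9 at 2.84 Å (bond order 0.06), C9-Cl8 at 1.91 Å (0.87).

Where does the transition state for S5-C9 and C9-Cl8 lie? The transition state lies at 47% of the stretch of the path in which the bonds change.

How far have these two bonds changed there? The two forming and breaking bonds have made 49% of their change in bond order at the transition state, on average: by that measure (under 40% early, over 60% late) it is central; where it lies on the way, in per cent of the stretch, is another measure.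

How high is the pass at C9? The path crosses a 14.0 kcal/mol barrier in electronic energy above the complex of the two partners at B3LYP-D3(BJ)/ma-def2-SVP (with p functions on hydrogen) in a conductor-like polarizable continuum model of acetonitrile. Beside that figure stands a 22.5 kcal/mol barrier in electronic energy above the complex of the two partners at ωB97M-V/def2-TZVP//B3LYP-D3(BJ)/ma-def2-SVP (with p functions on hydrogen) in a conductor-like polarizable continuum model of acetonitrile.

Then, for S5 and Cl8, at 97% of the stretch of the path in which the bonds change the electronic energy at B3LYP-D3(BJ)/ma-def2-SVP (with p functions on hydrogen) in a conductor-like polarizable continuum model of acetonitrile is 1.3 kcal/mol above the complex of the two partners, with S5-C9 at 1.95 Å (bond order 0.87), C9-Cl8 at 2.84 Å (0.05).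

At 97% of that stretch the path is not yet at its end: the energy there lies 5.1 kcal/mol above the minimum at the product end of the path. The calculation arrives at a -3.8 kcal/mol reaction energy in electronic energy between the minima at the two ends of the path at B3LYP-D3(BJ)/ma-def2-SVP (with p functions on hydrogen) in a conductor-like polarizable continuum model of acetonitrile.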